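`CC(=O)[N-:8]/[N+:9](C)=[N:4]/C(F)F.Cl[C:6]#[CH:1]>>CC(=O)[N:8]1[N:9](C)[N:4](C(F)F)[CH:1]=[C:6]1Cl`

`CC(=O)[N-:8]/[N+:9](C)=[N:4]/C(F)F.FC(F)(F)[C:6]#[CH:1]>>CC(=O)[N:8]1[N:9](C)[N:4](C(F)F)[CH:1]=[C:6]1C(F)(F)F`

The two reactions drawn here belong to one class: read from left to right, each is a 1,3-dipolar cycloaddition of an azimine to an alkyne.

The single change between the two structures is the group on C6 of the alkyne: a chlorine atom in the chloro member, a trifluoromethyl group, bound through its own carbon, in the trifluoromethyl member. The azimine is drawn alike in both reactions, an open chain of three nitrogens: N8, N9 and N4. N8 carries an acetyl group and the formal negative charge. N9, in the middle, carries a methyl group and the formal positive charge, and it is double-bonded to N4. N4 carries a difluoromethyl group. In the alkyne, C1 bears a hydrogen, C6 bears the varied group, and a triple bond joins them.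

Two bonds form, N4-C1 and N8-C6. No bond is drawn as breaking outright: N4-N9 drops to a single bond, and C1-C6 drops from a triple to a double bond. The varied group sits directly on C6, an atom of the new N8-C6 bond, so it stands on a reacting atom itself. Each product is a neutral five-membered ring, running N8, N9, N4, C1, C6, with its double bond at C1-C6. The acetyl, methyl and difluoromethyl groups remain on their nitrogens, and the ring carbon C6 holds the chlorine atom in the chloro member's product and the trifluoromethyl group in the trifluoromethyl member's product.

The barriers are given in electronic energy, all of them at B3LYP-D3(BJ)/def2-SVP; both media use one set of geometries, optimised in the gas phase; a gap is called only where it is larger than 1.0 kcal/mol; the zero of both barriers is the separated molecules.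

In the gas phase the calculation gives 8.7 kcal/mol for the chloro member and 4.8 kcal/mol for the trifluoromethyl member: the two lie 3.9 kcal/mol apart, and the trifluoromethyl member has the lower barrier.

For the chloro member the barrier in a conductor-like polarizable continuum model of toluene is 9.7 kcal/mol, for the trifluoromethyl member it is 6.1 kcal/mol: the trifluoromethyl member has the lower barrier, by 3.6 kcal/mol.

The chloro member's barrier moves by +1.0 kcal/mol from the gas phase to the conductor-like model of toluene, the trifluoromethyl member's by +1.3 kcal/mol; with its sign, as the trifluoromethyl member's barrier less the chloro member's, the gap reads -3.9 kcal/mol and then -3.6 kcal/mol: a move of 0.3 kcal/mol.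

For the 532 pairs counted in this class, which 359 reactions make up, a single barrier moves by a median of 2.0 kcal/mol, the gap of a pair by a median of 0.6 kcal/mol, signs left aside; eight of ten gaps stay within 1.2 kcal/mol; the order that is called in the gas phase, in 355 pairs, stands in the conductor-like model of toluene in 325, is turned round in 2 and is too close to call in 28; this pair is one of those counted.

Where a further pair of the class comes in, carry the gap over from the gas phase to the conductor-like model of toluene unchanged and allow 1.2 kcal/mol, which covers eight cases of ten; a single barrier is another matter: its median move, 2.0 kcal/mol, is at least twice the gap's, 0.6 kcal/mol; what is counted is what the change of medium does to a pair's gap, not the error of the continuum model.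

The gap of this pair moves by 0.3 kcal/mol, which lies within the 1.2 kcal/mol that covers eight cases of ten; and the order stands: the lower barrier is the trifluoromethyl member's in the gas phase and in the conductor-like model of toluene.

How often such an estimate holds was counted on some computed cases of the class; for further cases it may hold less often.

With the geometries unchanged, a better level, ωB97M-V/def2-TZVP, gives gas-phase barriers of 16.0 kcal/mol for the chloro member and 12.3 kcal/mol for the trifluoromethyl member.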